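What could the forecaster see? The structures, the bonds that change and the question, and no number of the calculation. So put yourself in its seat and look at the step as drawn: `C1(c2ccccc2)=C(C(=O)c2c1cccc2)[C:5]([O-:3])=O.c1(ccc(cc1)[CH2:4][Br:9])F>>c1([CH2:4][O:3][C:5](=O)C2=C(c3ccccc3)c3ccccc3C2=O)ccc(cc1)F.[Br-:9]`. As drawn, the step is an SN2 attack on an alkyl halide by a carboxylate.

Read the left side with me. The substrate carries its negative charge on O3, a carboxylate oxygen bonded to C5. In the fluorobenzyl bromide, C4 is a methylene carbon bonded to Br9 and to the fluorinated ring. On the right, O3-C4 is a new bond, C4-Br9 is lost, the ester group is neutral and the charge sits on bromide.

What would you make of that with no computer at hand? The forecaster reasoned that a bare carboxylate would be a strong nucleophile. It thought the neighbouring alkene and ketone would draw off some charge and make O3 less basic than in a simple alkyl carboxylate. The forecaster judged that C4 would be easy to reach with only two hydrogens on it. The adjacent ring should stabilise the transition state through overlap with the orbital developing at C4. Bromide should be a good leaving group. The forecaster guessed a free energy barrier and two distances at the saddle point. It expected C4-Br9 to be stretched beyond its length in the reactant and O3-C4 to be longer than in the product.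

Now you can set the calculation beside that. Both energies and geometries were taken from OrbMol v2 (a neural network potential). In what follows, barriers count from the two partners' complex, as gas-phase free energy (low modes treated after Grimme, 1 atm and 298 K), save where noted.

How high is the barrier, then? The computation gives a barrier of 14.7 kcal/mol. The blind forecast of 13.0 kcal/mol for the barrier lay 1.7 kcal/mol too low. The barrier rests on a single initial conformer.

What about the bonds themselves? Bond orders (Wiberg) and charges stem from GFN2-xTB. The two bonds that change carry a bond order of 0.28 for O3-C4 in the transition state and a bond order of 0.50 for C4-Br9. Next to them stands a bond order of 1.39 for C5-O3.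

And the distances? Take the breaking bond, where the optimised structures have C4-Br9 measuring 1.98 Å at the start of the path and a C4-Br9 distance of 2.46 Å at the saddle point. The guess of 2.36 Å for C4-Br9 lay 0.10 Å too short. The forming bond comes in at an O3-C4 distance of 2.07 Å at the transition state, against an O3-C4 distance of 1.45 Å in the path's last minimum. The blind forecast of 2.05 Å for O3-C4 at the saddle point proved 0.02 Å too short. The potential was fitted to ωB97M-V with def2-TZVPD.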